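`Cc1c(C2CC2)nc2c[cH:7][c:3]([NH:4][C:5]([c:2]3ncc(-c4ccc(F)cc4)c[n:6]3)=[O:8])cn12`

We start on the left of the board with a fused bicyclic aryl group: an imidazole ring and a pyridine ring share a bond, with a bridgehead nitrogen between them, and the imidazole part carries a methyl group and a cyclopropyl ring. From C3, on the pyridine part, N4 reaches to the carbonyl carbon C5, and C5 joins C2 of a pyrimidine ring, which bears a para-fluorophenyl ring at its far end. We draw it here: `Cc1c(C2CC2)nc2c[cH:7][c:3]([NH:4][C:5]([c:2]3ncc(-c4ccc(F)cc4)c[n:6]3)=[O:8])cn12` The moving part is the C5-N4 bond, the amide link between the carbonyl and the aryl nitrogen. No bond forms or breaks: this is a turn about the carbon-nitrogen bond of an N-aryl amide. We keep our eyes on H4 on N4, O8 on C5, and the ring nitrogen N6 of the pyrimidine. The neural network potential OrbMol v2 gave both energies and geometries.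

The forecaster read the drawing and the motion alone. The forecaster took C5-N4 as a bond with partial double-bond character, fed by the nitrogen lone pair, and saw the start, with H4 beside O8, as the unusual cis-type amide, in which the bicyclic aryl group pressed against the pyrimidine ring, forcing twists and leaving N6 without a hydrogen bond. The end looked like the normal arrangement, with C3 beside O8, H4 reaching toward N6 and the whole aryl amide able to lie flat, perhaps with the hydrogen on C7 touching O8. The forecaster therefore placed the end clearly below the start, adding the intrinsic amide preference to the gain from the hydrogen bond and the relief of crowding in the gas phase. At the transition state the lone pair was judged to leave the carbonyl, partly finding the aryl ring instead, while the nitrogen pyramidalized. The electron-poor pyrimidine acyl group was thought to raise the intrinsic barrier and the aryl group on nitrogen to lower it, and the strained start was taken to sit well up the climb, cutting the barrier from that side. The axis, losing its double-bond character, was expected to stretch at the saddle.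

Now we read the path. The scale is gas-phase electronic energy, from the starting form. The path climbs to a saddle point 16.5 kcal/mol above the start. The path was followed from a single initial conformer. The guess for the barrier, 13.0 kcal/mol, turned out 3.5 kcal/mol too low. The end lies 6.7 kcal/mol below the start. We also read off a return barrier of 23.2 kcal/mol. The guess for end minus start, -7.0 kcal/mol, came out 0.3 kcal/mol too low. The potential was fitted to ωB97M-V in def2-TZVPD.

We follow the atoms along the path. H4 and C3 trade places: H4 is on the side of O8 in the starting form, C3 in the final form. In the starting form the dihedral angle O8-C5-N4-H4 is about 0°, at the top of the barrier 64°, in the final form about 180°. The dihedral angle O8-C5-N4-C3 reads -59° at the top of the barrier, against about -175° in the starting form and about 0° in the final form. At the top of the barrier H4 and C3 straddle the carbonyl plane and lean toward O8. Now we look at the bond itself. C5-N4 goes from 1.36 Å through 1.45 Å at the top of the barrier to 1.36 Å. The guess of 1.43 Å for the axis at the transition state lay 0.02 Å too short. In the starting form the sum of the three bond angles at N4 is 360°, at the top of the barrier about 330°, in the final form 360°. Then we turn to the pyrimidine side. In the starting form the contact H4···N6 is 3.9 Å, at the top of the barrier 3.7 Å, in the final form 2.1 Å. The group joined through C3-N4 turns as well. The tilt about C3-N4, counted from flat, is about 60° in the starting form, about 70° at the top of the barrier and about 0° in the final form. A turn about C5-C2 comes with the motion. C5-C2 is 1.52 Å in the starting form, 1.51 Å at the top of the barrier and 1.52 Å in the final form. Just one of the two ways over the top was calculated.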